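`CC[C:6]#[N+:8][N-:1]C.Fc1cc(F)cc([C:4]#[N:2])c1`

Student: If I keep one saddle point and change the level of theory, how far does its barrier differ from level to level?

Tutor: Good question, so let us take it slowly and begin with the atoms that react. In the left-hand molecule an ethyl group sits on C6 and a methyl group sits on N1. N8 stands between those two atoms and carries the positive formal charge, while N1 carries the negative one. In the right-hand molecule the cyano carbon C4 bears a phenyl ring with two fluorine atoms on it, and the cyano nitrogen N2 has no other group. Here is the step as drawn: `CC[C:6]#[N+:8][N-:1]C.Fc1cc(F)cc([C:4]#[N:2])c1>>CC[c:6]1[n:8][n:1](C)[c:4](-c2cc(F)cc(F)c2)[n:2]1`. The step drawn here, read from left to right, is a 1,3-dipolar cycloaddition of a nitrile imine to a cyano group.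

Reading across the arrow, we find two new bonds, C6-N2 and N1-C4. The product as drawn holds a five-membered ring made of C6, N8, N1, C4 and N2. The ethyl, methyl and fluorine-bearing phenyl groups all remain on the ring or on its substituent, just as drawn.

The saddle point and the minima on both sides were optimised at B3LYP-D3(BJ)/def2-SVP, and each other level here is a single point on those geometries. That leaves three questions. How high is the barrier at the geometry's own level? How high is it at each of the other two? And how far does each of those lie from the first?

To keep the numbers straight, unless the sentence names something else, read every energy as electronic energy at B3LYP-D3(BJ)/def2-SVP in the gas phase and every barrier as measured from the separated molecules. The climb for this step comes to a barrier of 0.6 kcal/mol at B3LYP-D3(BJ)/def2-SVP in the gas phase, in electronic energy, above the separated molecules. A complex of the two partners lies on the path too, and the step from it takes a barrier of 10.9 kcal/mol at B3LYP-D3(BJ)/def2-SVP in the gas phase, in electronic energy, above the complex of the two partners. Counted from the complex of the two partners the barrier in electronic energy at B3LYP-D3(BJ)/def2-SVP in the gas phase is 10.3 kcal/mol higher than counted from the separated molecules. Keep basis-set superposition in mind: with a double-zeta basis, partners that sit close use each other's basis functions, so the complex and the saddle point both come out a few kcal/mol too low relative to the separated molecules.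

Now the two single-point levels, one at a time. The first of them yields a barrier of 3.8 kcal/mol at ωB97M-V/def2-TZVP//B3LYP-D3(BJ)/def2-SVP in the gas phase, in electronic energy, above the separated molecules. The second yields a barrier of 6.3 kcal/mol at ωB97X-D/def2-TZVP//B3LYP-D3(BJ)/def2-SVP in the gas phase, in electronic energy, above the separated molecules.

What about the whole step, from the separate molecules on the left to the product on the right? The calculation arrives at a reaction energy of -86.7 kcal/mol at B3LYP-D3(BJ)/def2-SVP in the gas phase, in electronic energy, between the separate, relaxed molecules of the two sides. The next level yields a reaction energy of -89.0 kcal/mol at ωB97M-V/def2-TZVP//B3LYP-D3(BJ)/def2-SVP in the gas phase, in electronic energy, between the separate, relaxed molecules of the two sides. The last one yields a reaction energy of -87.7 kcal/mol at ωB97X-D/def2-TZVP//B3LYP-D3(BJ)/def2-SVP in the gas phase, in electronic energy, between the separate, relaxed molecules of the two sides.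

That brings us back to your question, taking the levels in the same order. How far does each single-point barrier lie from the one at the geometry's own level? Set against B3LYP-D3(BJ)/def2-SVP, ωB97M-V/def2-TZVP//B3LYP-D3(BJ)/def2-SVP raises the barrier, counted from the separated molecules, by 3.2 kcal/mol; both barriers are in electronic energy in the gas phase. Set against B3LYP-D3(BJ)/def2-SVP, ωB97X-D/def2-TZVP//B3LYP-D3(BJ)/def2-SVP raises the barrier, counted from the separated molecules, by 5.7 kcal/mol; both barriers are in electronic energy in the gas phase.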